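`C[C:6](C)=[S+:1][O-:2].C[C:5]#[C:4]c1ncco1`

The ring in which the bonds change has five atoms at the transition state, C6, S1, O2, C5 and C4, and the reaction that builds it is `C[C:6](C)=[S+:1][O-:2].C[C:5]#[C:4]c1ncco1>>C[C:6]1(C)[S:1][O:2][C:5](C)=[C:4]1c1ncco1`. Take the structures one at a time. In `C[C:6](C)=[S+:1][O-:2]`, C6 carries two methyl groups and is double-bonded to S1. S1 bears the formal plus charge and is singly bonded to O2, which bears the formal minus charge. That gives a row of three atoms, C6, S1, O2, and the two outer atoms of the row are the ones to watch. In `C[C:5]#[C:4]c1ncco1`, C4 and C5 are the two carbons of the triple bond. C5 carries a methyl group. C4 carries the oxazole ring, attached through the ring carbon that stands between the ring nitrogen and the ring oxygen. No bond of the oxazole ring changes in this step. It is a passenger here.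

Now put the row of three on the triple bond. Each outer atom of the row meets one carbon: C6 meets C4, the carbon with the oxazole ring, and O2 meets C5, the carbon with the methyl group. Two bonds form in this one step, C6-C4 and O2-C5. C6 in `C[C:5]1=[C:4](c2ncco2)[C:6](C)(C)[S:1][O:2]1` has four single bonds: two to methyl groups, one to S1, one to C4. C6-S1 drops to a single bond. C4 and C5 stay joined, and C4-C5 drops to a double bond, with the oxazole ring on C4 and the methyl group on C5. S1 has two single bonds in the product, to C6 and O2, and neither S1 nor O2 has a formal charge in that drawing. S1-O2 is drawn as a single bond on both sides. As drawn, the product ring runs C6, S1, O2, C5, C4 and back to C6: five atoms, with sulfur and oxygen as neighbours.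

How high is the saddle point of this step? No structure was relaxed in a solvent: each number there rests on single points at the gas-phase geometries and is set against the gas phase; energies are electronic, at B3LYP-D3(BJ)/def2-SVP, the barrier counted from the complex of the two partners; 0.5 kcal/mol or less counts as about the same. For this step the calculation gives a barrier of 22.1 kcal/mol in the gas phase. In the conductor-like model acetonitrile raises the barrier by 1.5 kcal/mol and toluene raises it by 0.8 kcal/mol. In SMD acetonitrile raises the barrier by 1.2 kcal/mol and toluene raises it by 0.8 kcal/mol. Which of the two continuum models is used, the conductor-like one or SMD, moves the barrier by no more than 0.5 kcal/mol for either solvent. The charges are IAO charges. As drawn, the labelled atoms are C6, S1 and O2 of the one molecule and C4 and C5 of the other; C6-C4 and O2-C5 are the new bonds, C6-S1 drops to a single bond and C4-C5 drops to a double bond. The labelled atoms bear 0.23 e less charge, whatever its sign, at the transition state than at the reactant end of the path. Of every 100 steps computed alike whose labelled atoms bear over 0.10 e less charge, signs aside, at the transition state, acetonitrile in the conductor-like model lowers the barrier in 31, leaves it about the same in 36 and raises it in 33: this step is one of the 33 with the higher barrier; in SMD acetonitrile raises this step's barrier.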